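In `c1c[n:6][c:2]([N:4]=[N+:5]=[N-:1])cc1C1CC1>>c1c[n:6]2[n:1][n:5][n:4][c:2]2cc1C1CC1` the bond to make is N6-N1, and no bond has to break outright. I read the left side as a pyridine with an azide on C2, the carbon next to the ring nitrogen N6, and a cyclopropyl group on the carbon para to N6. The azide chain runs from C2 to N4, from N4 to N5 and from N5 to N1, so N1 is its free end. As drawn, N5 carries the formal plus charge and N1 the formal minus charge, while N6 carries no formal charge and has two neighbours, both carbons. Nothing enters and nothing leaves, so the product is an isomer of the starting azide. Joining N1 to N6 ties the free end of the chain to the ring nitrogen next door, and the walk N6, C2, N4, N5, N1 and back to N6 becomes the new ring. The right side is a tetrazole fused to the pyridine: a five-membered ring of four nitrogens and one carbon, sharing an edge with the six-membered ring. In the same step C2-N4, drawn single on the left, gains double-bond character. Both formal charges are gone from the product as drawn, and N6 now has three neighbours, its two carbons and N1. The other pyridine carbons keep their neighbours, and the cyclopropyl group stays as drawn on both sides. So the whole job is one ring closure in one reaction step, and anyone planning around it asks how high its barrier stands.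

Each number in a solvent rests on single points at the gas-phase geometries, in electronic energy at B3LYP-D3(BJ)/def2-SVP, and is set against the gas phase; the barrier is counted from the minimum at the reactant end of the path; up to 0.5 kcal/mol counts as about the same. The calculation gives this ring closure a barrier of 20.5 kcal/mol in the gas phase. In the conductor-like model acetonitrile lowers the barrier by 1.5 kcal/mol and toluene lowers it by 0.8 kcal/mol. In SMD acetonitrile lowers the barrier by 2.3 kcal/mol and toluene lowers it by 1.5 kcal/mol. The two continuum models part most for acetonitrile: SMD gives a barrier 0.8 kcal/mol lower than the conductor-like model. The bond being made at the saddle point is N6-N1. By charge is meant the IAO charge. The labelled atoms are the ring nitrogen N6, the ring carbon C2 that carries the azide, and the three azide nitrogens N4, N5 and N1, and at them N6-N1 forms, C2-N4 gains double-bond character and N5-N1 drops in order. Signs aside, the labelled atoms bear 0.36 e less charge at the transition state than at the reactant end of the path. Take 100 steps computed alike whose labelled atoms bear over 0.10 e less charge, signs aside, at the transition state: acetonitrile in the conductor-like model lowers the barrier in 31 of them, leaves it about the same in 36 and raises it in 33; this step is among the 31 with the lower barrier; in SMD acetonitrile lowers this step's barrier.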